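`C1N[C@H]1[C@@H]1[O:4][CH2:9]1`

On the reacting carbon C9 sit two hydrogens, H9a and H9b, and next to it stands the ring oxygen O4, as the drawn reaction sets out: `C1N[C@H]1[C@@H]1[O:4][CH2:9]1>>C1N[C@H]1[C@@H]1[O+:4]=[C-:9]1.[H][H]`. A class here gathers steps in which the same bonds change; in this step a hydrogen-hydrogen bond forms, two carbon-hydrogen bonds break and a carbon-oxygen single bond becomes a double bond; its fellow members are steps that start from one molecule, from two public data sets, recomputed here. Of a structure only the changing bonds, and which of them have an atom in common, decide on membership; 8 non-hydrogen atoms is the largest member's size. The reactant is one molecule built from two saturated three-membered rings, an epoxide and an aziridine, joined by a single carbon-carbon bond. The epoxide ring consists of O4, C9 and a ring carbon that bears one hydrogen and the aziridine ring as its substituent. C9 is the methylene end of that ring: beyond H9a and H9b, its neighbours are O4 and this substituted ring carbon. O4 carries no hydrogen and no formal charge in the reactant. The aziridine ring holds a carbon that bears one hydrogen, a nitrogen that bears one hydrogen, and a methylene carbon. In the step, the new bond H9a-H9b forms, C9-H9a and C9-H9b break, and C9-O4 rises to a double bond. At the saddle point, H9a, H9b and C9 form a three-membered ring, and O4 lies outside it. The products are dihydrogen, made of H9a and H9b, and a molecule whose oxygen ring now contains a carbon-oxygen double bond, with no hydrogen left on C9, a formal negative charge on C9 and a formal positive charge on O4. Measured from the minimum at the reactant end of the path, the two barriers share one level, B3LYP-D3(BJ)/def2-SVP, which also gave geometries and harmonic frequencies; the gas counts as ideal, 1 atm, 298.15 K; in this class one molecule passes through the saddle point. From electronic to Gibbs free energy a barrier adds three changes: zero-point energy, thermal enthalpy, and entropy times minus the temperature. This step has an electronic barrier of 93.0 kcal/mol; in free energy it stands at 85.8 kcal/mol: a correction of -7.2 kcal/mol. Taken alone the entropy term amounts to -0.9 kcal/mol; with one molecule, translation is kept and rotation nearly so, and what changes is vibration. Four in five of 64 counted steps of the class show a correction from -7.2 kcal/mol to -6.1 kcal/mol, median -6.5 kcal/mol; this step's correction lies at the lower end of that range. To estimate a further step of this class, take 6.5 kcal/mol off its electronic barrier and expect to be within 0.7 kcal/mol, as for at least four in five counted steps. Tried on this step: 93.0 kcal/mol with 6.5 kcal/mol taken off comes to 86.5 kcal/mol; the calculation gives 85.8 kcal/mol: 0.7 kcal/mol off, inside the margin.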